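`C/[N:3]=[N+:4](\C)[N-:5]c1c(F)c(F)c(F)c(F)c1F.Cl[C:2]#[CH:7]>>C[N:3]1[N:4](C)[N:5](c2c(F)c(F)c(F)c(F)c2F)[CH:7]=[C:2]1Cl`

`C/[N:3]=[N+:4](\C)[N-:5]c1cccc(Cl)c1.Cl[C:2]#[CH:7]>>C[N:3]1[N:4](C)[N:5](c2cccc(Cl)c2)[CH:7]=[C:2]1Cl`

The two reactions drawn here belong to one class: read from left to right, each is a 1,3-dipolar cycloaddition of an azimine to an alkyne.

The two structures differ at one place, the group on N5. The pentafluorophenyl member carries a phenyl ring with fluorine on all five of its free ring carbons; the 3-chlorophenyl member carries a phenyl ring with one chlorine meta to N5 and hydrogen on the other four free ring carbons. This aryl group stands directly on a reacting atom: N5 is one of the two azimine atoms that acquire a new bond. All other atoms are the same in both members. The azimine is an open chain of three nitrogens. N3 bears a methyl group and is joined by a double bond to N4; N4 bears the second methyl group and a formal positive charge; N5, joined to N4 by a single bond, bears a formal negative charge. The partner is chloroacetylene, whose triple bond C2-C7 has chlorine on C2 and hydrogen on C7. Two bonds form: N3-C2 and N5-C7. N3-N4 drops to a single bond, and C2-C7 is a double bond in the product. As drawn, no bond breaks. The products are neutral five-membered rings of N3, N4, N5, C7 and C2, with methyl groups on N3 and N4, the aryl group on N5, chlorine on C2 and hydrogen on C7.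

A gap is called only where it is larger than 1.0 kcal/mol; electronic energy and the level B3LYP-D3(BJ)/def2-SVP apply to every barrier here; the two barriers have the same kind of zero: the separated molecules; the energies in both media rest on the geometries optimised in the gas phase.

The barriers in the gas phase are 9.4 kcal/mol for the pentafluorophenyl member and 11.5 kcal/mol for the 3-chlorophenyl member: the two lie 2.1 kcal/mol apart, and the pentafluorophenyl member has the lower barrier.

In a conductor-like polarizable continuum model of acetonitrile, the pentafluorophenyl member has a barrier of 13.0 kcal/mol and the 3-chlorophenyl member one of 13.8 kcal/mol: the two lie 0.8 kcal/mol apart, too close to call.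

The change from the gas phase to the conductor-like model of acetonitrile moves the pentafluorophenyl member's barrier by +3.6 kcal/mol and the 3-chlorophenyl member's by +2.3 kcal/mol; taken as the 3-chlorophenyl member's barrier less the pentafluorophenyl member's, the gap is +2.1 kcal/mol in the gas phase and +0.8 kcal/mol in the conductor-like model of acetonitrile, a move of 1.3 kcal/mol.

With 354 pairs of 297 reactions of this class counted, by size, the median move is 3.7 kcal/mol for a barrier and 1.1 kcal/mol for a gap, and eight gaps of ten move by 2.1 kcal/mol or less; 213 of the pairs have a gap that is called in the gas phase: in the conductor-like model of acetonitrile the order is kept in 173 of these, turned round in 2 and too close to call in 38; this pair is among those counted.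

For a further pair of this class, the gap in the conductor-like model of acetonitrile is usually found within 2.1 kcal/mol of the gap in the gas phase; the barriers themselves move at least twice as far: 3.7 kcal/mol in the median against 1.1 kcal/mol; how true the continuum model is lies outside these numbers.

With 1.3 kcal/mol, the move of this pair's gap lies within the allowance of 2.1 kcal/mol; the pair's order, called in the gas phase, comes too close to call in the conductor-like model of acetonitrile.

How often such an estimate holds was counted on some computed cases of the class; for further cases it may hold less often.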